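Start with the groups on and next to the reacting atoms, as drawn in `Cl[C:9]1=[CH:2]C[CH:6]=[CH:5]1.O=C[C:1](Br)=[CH2:7]>>O=C[C@@:1]1(Br)[C@H:6]2C[C@H:2]([C:9](Cl)=[CH:5]2)[CH2:7]1`. As drawn, from left to right, this step is a Diels-Alder reaction. On the left stands `Cl[C:9]1=[CH:2]C[CH:6]=[CH:5]1`, a five-membered ring of carbon atoms. What does it carry? One chlorine, on C9, and C9 is an inner atom of the diene: C2-C9 and C5-C6 are its two double bonds, and C9-C5 is the single bond between them. The ends of the diene are C2 and C6, each with one hydrogen, and the fifth ring atom is a methylene group that links them. Now the partner, `[CH2:7]=[C:1](Br)C=O`: what sits on its double bond, C7-C1? C7 is a methylene end with two hydrogens. C1 bears a bromine and an aldehyde group, and it has no hydrogen.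

Which atoms meet? You pair C2 with C7 and C6 with C1. Two bonds form, C2-C7 and C6-C1. C7-C1 drops to a single bond. C2-C9 drops to a single bond, C5-C6 drops to a single bond, and C9-C5 rises to a double bond. At the saddle point the reacting atoms form a ring of six atoms, and the shape there is exo, with the aldehyde's carbonyl group s-cis to the reacting double bond C7-C1.

What is new in `O=C[C@:1]1(Br)[CH2:7][C@@H:2]2C[C@H:6]1[CH:5]=[C:9]2Cl`? A six-membered ring has closed, and C2 and C6 are now linked by three bridges: the old methylene group, C9 with C5, and C7 with C1. C1 now bears the bromine, the aldehyde group, C6 and C7, while C9 bears the chlorine on its new double bond to C5.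

Counted from the separated molecules: electronic energies, gas phase, geometries from B3LYP-D3(BJ)/def2-SVP throughout. This step's barrier is 9.3 kcal/mol at M06-2X/def2-TZVP and 10.2 kcal/mol at ωB97M-V/def2-TZVP: it moves by +0.9 kcal/mol. For that change the class's median is +0.7 kcal/mol over 3,831 steps computed alike; eight of ten lie between -0.2 kcal/mol and +1.2 kcal/mol; this step lies inside that span. The barrier at M06-2X/def2-TZVP with the class's median added came within 0.9 kcal/mol of the barrier at ωB97M-V/def2-TZVP in eight of ten or more of these steps: allow for as much on a next step of the class. On this step itself 9.3 kcal/mol with the median added gives 10.0 kcal/mol, 0.2 kcal/mol from the 10.2 kcal/mol at ωB97M-V/def2-TZVP: within that allowance.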